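Start with what the drawing settles. `O=C([C@@H:7]1[CH2:3][C@H:10]2[CH:11]=[CH:6][C@@H:4]1[CH:1]=[CH:8]2)C(F)(F)F` and `CC(C)(C)[C@@H:7]1[CH2:3][C@H:10]2[CH:8]=[CH:1][C@@H:4]1[CH:6]=[CH:11]2` share one skeleton: the bridgehead carbons C4 and C10 are joined by three bridges, C1 with C8, C6 with C11, and C3 with C7. C3 is a plain methylene, and C7 carries the one group that differs: trifluoroacetyl in one member, tert-butyl in the other. Two bonds break, C10-C3 and C4-C7. The carbons C10, C8, C1, C4, C6 and C11 become benzene, while C7 and C3 stay joined as the alkene, `[CH2:3]=[CH:7]C(=O)C(F)(F)F` in one member and `[CH2:3]=[CH:7]C(C)(C)C` in the other. C7 is one end of a breaking bond, so the group sits on a reacting atom itself.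

What might such a group do? The forecaster reasoned that partial radical or anionic character would develop at C7 as C4-C7 stretched. It argued that a carbonyl on C7 would delocalize that character. It thought the trifluoromethyl group would make the carbonyl a stronger acceptor. The tert-butyl group was thought to offer nothing of the kind. The forecaster concluded that the trifluoroacetyl member would have the lower barrier. It also guessed a size for the gap between the two barriers.

Barriers are counted from the reactant at its lowest located minimum; unless something else is named they are given in electronic energy, in the gas phase, at ωB97M-V/def2-TZVP//B3LYP-D3(BJ)/def2-SVP. The blind forecast that the trifluoroacetyl member would have the lower barrier holds: the barrier in electronic energy above the reactant at its lowest located minimum at ωB97M-V/def2-TZVP//B3LYP-D3(BJ)/def2-SVP in the gas phase for the trifluoroacetyl member, 26.8 kcal/mol, is lower than that for the tert-butyl member, 36.2 kcal/mol. On size, the blind forecast of 3.0 kcal/mol for the gap by which the trifluoroacetyl member would lie below the other, both barriers taken in electronic energy above the reactant at its lowest located minimum at ωB97M-V/def2-TZVP//B3LYP-D3(BJ)/def2-SVP in the gas phase, came out 6.4 kcal/mol too small. Member against member, the barrier in electronic energy above the reactant at its lowest located minimum at ωB97M-V/def2-TZVP//B3LYP-D3(BJ)/def2-SVP in the gas phase of the tert-butyl member lies 9.4 kcal/mol above that of the trifluoroacetyl member.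

Two barriers say nothing yet about what the bonds are doing at the top of each climb. What has to be known there is how far each breaking bond has come. By bond order is meant the Wiberg bond order in the IAO basis, at B3LYP-D3(BJ)/def2-SVP. The group stands on C7. The bond to ask about next is C4-C7. The share of its change in bond order that C4-C7 has made at the transition state of the tert-butyl member, 51%, is smaller than that at the transition state of the trifluoroacetyl member, 66%. And C10-C3, at the methylene end? The share of its change in bond order that C10-C3 has made at the transition state of the trifluoroacetyl member, 32%, is smaller than that at the transition state of the tert-butyl member, 46%. Within the trifluoroacetyl member, which of the two is in front? C4-C7 is further along than C10-C3 at the transition state of the trifluoroacetyl member.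

How evenly do the two bonds change in each member? The synchronicity at the transition state of the tert-butyl member, 0.95, is larger than that at the transition state of the trifluoroacetyl member, 0.65. And what of their mean? The mean share of their change in bond order that the two breaking bonds have made at the transition state of the trifluoroacetyl member, 49%, and that at the transition state of the tert-butyl member, 49%, are about the same. Where on the path do the saddle points stand? The transition state is central in both members.

Where does the step end? The reaction energy in electronic energy between the separate, relaxed molecules of the two sides at ωB97M-V/def2-TZVP//B3LYP-D3(BJ)/def2-SVP in the gas phase for the trifluoroacetyl member, -0.7 kcal/mol, is higher than that for the tert-butyl member, -3.8 kcal/mol. How do the barriers look with the method that gave the structures? The barrier in electronic energy above the reactant at its lowest located minimum at B3LYP-D3(BJ)/def2-SVP in the gas phase for the trifluoroacetyl member, 18.2 kcal/mol, is lower than that for the tert-butyl member, 29.0 kcal/mol.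

Does the share of change in C10-C3 go along with the barrier in this pair? In this pair the lower barrier in electronic energy above the reactant at its lowest located minimum at ωB97M-V/def2-TZVP//B3LYP-D3(BJ)/def2-SVP in the gas phase goes with the smaller share of its change in bond order that C10-C3 has made at the transition state.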